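A: How high is the barrier to turning the rings of these molecules past each other?

B: Start from the drawings: case A, `[CH2:1](c1ccccc1)[c:7]1[c:4]([nH:3]c2c1cc(/C(N)=N/[H])cc2)-[c:9]1[cH:2]c(C)cc([c:8]1[OH:6])Br`, and case B, `c1cccc(-c2n[n:12]([c:11](-[c:13]3[cH:16]ccc[c:15]3O)[cH:14]2)[CH2:18]CO)c1`.

A: The neural network potential OrbMol v2 supplied the geometries and energies.

B: Then read the axis in each drawing before any energy. Each shows a rotation around the bond between two aromatic rings, by way of the flat form.

A: In case A the axis C9-C4 joins a phenol ring to the pyrrole ring of an indole. C4 sits between N3 and C7, and C9 sits between C2 and C8. The phenol ring also carries a methyl group and a bromine atom, and the benzene ring of the indole carries an amidine group.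

B: In case B the axis C11-C13 joins a phenol ring to a pyrazole. C11 sits between N12 and C14, and C13 sits between C15 and C16. The pyrazole also carries a phenyl ring, and the chain on N12 ends in a hydroxy group.

A: Both axes have the same set of neighbours: a hydroxy group, a methylene carbon and a pair of hydrogens. What differs is the atom holding each of them. Where does each neighbour sit in case A?

B: Next to the axis of case A, C7 bears a methylene carbon, N3 bears a hydrogen, C8 bears a hydroxy group and C2 bears a hydrogen. In the flat form of case A C8 lines up with N3, and C2 with C7.

A: And in case B?

B: Around C11-C13 of case B, C14 bears a hydrogen, N12 bears a methylene carbon, C16 bears a hydrogen and C15 bears a hydroxy group. Going through the plane brings N12 of case B past C16 and C14 past C15.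

A: Both passes set the hydroxy side against an atom carrying a hydrogen, and the methylene side against a ring hydrogen. The hydroxy carbon of case A faces a ring nitrogen, and that of case B faces a ring carbon. How does case A travel?

B: The angle between the two ring planes of case A goes from about 35° in the starting form to 3° at the top of the barrier and to about 40° in the final form. C7-C1 of case A turns as well on the way. Where C8 of case A passes N3, the nearest approach is O6···H3 at 1.92 Å.

A: And case B?

B: The angle between the two ring planes of case B is about 60° in the starting form, 3° at the top of the barrier and about 65° in the final form. C18-N12 of case B turns as well on the way. At the top of the barrier, where N12 of case B meets C16, H18···H16 is down to 1.81 Å.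

A: How high, then, are the barriers?

B: Barriers start from the starting form, as gas-phase electronic energy. The computation yields a barrier of 2.3 kcal/mol for case A and a climb of 8.7 kcal/mol to the saddle point for case B.

A: One starting conformer of each molecule was followed.

B: End minus start of case A is 0.6 kcal/mol, too little to call one the lower. The step of case B ends 1.5 kcal/mol above its start.

A: The potential stands in for ωB97M-V with def2-TZVPD.

B: Each path was followed from start to end across its saddle point. One saddle point was computed in each molecule, and more may exist.

A: Now set the two paths side by side. Case A passes over a barrier 6.4 kcal/mol lower than that of case B.

B: Keep both drawings in view when reading that gap. These are different molecules, so a gap in barrier need not come from the axis alone.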